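Let us begin at the reactant end of the path, with the two molecules as drawn: `Clc1ccc([C:6]#[N+:9][S-:4])cc1.CC(=O)O[CH:2]=[CH2:8]>>CC(=O)O[C@@H:2]1[S:4][N:9]=[C:6](c2ccc(Cl)cc2)[CH2:8]1`. Read the labels with me, and keep your pencil on the drawing. In the nitrile sulfide, C6 carries a phenyl ring with a chlorine para to it. C6 is triple-bonded to N9, and N9 is bonded to S4. N9 bears the formal plus charge and S4 the formal minus. In the alkene, C2 and C8 share a double bond, C2 carries the acetoxy group through its oxygen, and C8 is a methylene end.

Now turn to the right-hand side of the drawing. C6-C8 and S4-C2 are the two new bonds, so a ring closes. You can walk round it atom by atom: C2, S4, N9, C6, C8, and back to C2. Count the members of the ring in the product and you find sulfur, nitrogen and three carbons, a five-membered ring. C8-C2 drops to a single bond, and C6-N9 is drawn double on this side where it was triple on the left. The acetoxy group stays on C2 and the chlorinated ring stays on C6. N9 and S4 are drawn here with no formal charges.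

As drawn, from left to right, this step is a 1,3-dipolar cycloaddition of a nitrile sulfide to an alkene.

You need two conventions for what comes next. Unless something else is named, an energy here is an electronic energy at B3LYP-D3(BJ)/def2-SVP in the gas phase, and a barrier is counted from the complex of the two partners. The charges are IAO charges and the bond orders are of Wiberg's kind, in the IAO basis.

Now put your eye on C6 and C8, and on S4 and C2, the atoms of the two new bonds. At 3% of the stretch of the path in which the bonds change the electronic energy at B3LYP-D3(BJ)/def2-SVP in the gas phase is 7.0 kcal/mol above the complex of the two partners, with C6-C8 at 2.70 Å (bond order 0.05), S4-C2 at 3.07 Å (0.06).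

Where does the transition state lie? The transition state comes at 34% of the stretch of the path in which the bonds change. Is it early or late, then? Judged by how far the bond changes have come, the transition state is early. And how high is the barrier? The calculation gives a barrier of 11.8 kcal/mol in electronic energy above the complex of the two partners at B3LYP-D3(BJ)/def2-SVP in the gas phase. Beside it stands a barrier of 14.4 kcal/mol in electronic energy above the complex of the two partners at ωB97M-V/def2-TZVP//B3LYP-D3(BJ)/def2-SVP in the gas phase.

Along the path the bonds change in one stage. Look again at C6-C8 and S4-C2. At 76% of the stretch of the path in which the bonds change the electronic energy at B3LYP-D3(BJ)/def2-SVP in the gas phase is 13.6 kcal/mol below the complex of the two partners, with C6-C8 at 1.62 Å (bond order 0.92), S4-C2 at 2.39 Å (0.70). At 76% of that stretch the path is not yet at its end: the energy there lies 23.9 kcal/mol above the minimum at the product end of the path. The step as a whole has a reaction energy in electronic energy between the minima at the two ends of the path at B3LYP-D3(BJ)/def2-SVP in the gas phase that comes to -37.5 kcal/mol. This step's reaction energy is better taken from ωB97M-V/def2-TZVP, which on the same geometries gives -48.5 kcal/mol.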